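Let us take this case slowly, and begin with what the forecaster could see. It had the two drawn structures, the list of bonds that change, and the level and medium of the calculation. It had no number from the calculation at all.

Here is the reaction: `C/[N:3]=[C:7](/N)[N:9](C)[CH2:2]O>>C[N:3](/[C:7](N)=[N:9]/C)[CH2:2]O`. What do you read off the drawing yourself? In the reactant the hydroxymethyl carbon C2 is bonded to N9, and N3 is doubly bonded to C7. In the product C2 is bonded to N3, and N9 is doubly bonded to C7. C2-N3 forms and C2-N9 breaks. C2, N3, C7 and N9 make a ring of four atoms at the transition state. Each of the two nitrogens also carries a methyl group, on both sides of the arrow.

How did the forecast run from there? The forecaster reasoned that the two sides are near mirror images of one another, so it expected almost no driving force. From that it expected a central transition state, with the migrating carbon about equally distant from the two nitrogens. The forecaster judged the four-membered arrangement to be awkward for the shift of a saturated carbon. It thought that the hydroxyl group could feed lone-pair density into C2 as both bonds to nitrogen lengthen, and that the three-nitrogen fragment would spread the opposite charge. The forecaster pictured something like a tight ion pair, which it expected to soften the cost. It reasoned that both partial bonds would be long and weak all the same, and it guessed its barrier and its two lengths accordingly.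

Now the calculation, and geometry comes before energy. Where does C2 stand at the saddle point? The calculation gives 2.25 Å for C2-N3 and 2.21 Å for C2-N9 at the transition state. A word on definitions: charges are IAO charges and bond orders are Wiberg bond orders in the IAO basis, at B3LYP-D3(BJ)/def2-SVP on the data set's geometries. With that fixed, the calculation gives a bond order of 0.33 for C2-N3 at the transition state and a bond order of 0.35 for C2-N9. On the share of change in each: C2-N3 has made 33% of its change in bond order, and C2-N9 has made 67% of its change in bond order. For the pair, the two forming and breaking bonds have made 50% of their change in bond order on average. The two bonds inside the three-nitrogen fragment show a bond order of 1.36 for N9-C7 and a bond order of 1.42 for C7-N3. And the charges you were told to think about? The calculation gives C2 with a charge of 0.09 e, next to N9 with a charge of -0.43 e and N3 with a charge of -0.41 e.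

Next you need energies, and a convention for them: the level is B3LYP-D3/TZVP in the gas phase and the energies are given in electronic energy, unless something else is named; a barrier is counted from the reactant as the data set optimised it on its own. The energies are the RGD1 data set's own, at B3LYP-D3/TZVP; the set assigned the saddle point to this reaction with a trained classifier and reports no path followed from it at a DFT level; bond orders and charges are ours, at B3LYP-D3(BJ)/def2-SVP on the data set's geometries. How high is the saddle point? The calculation gives a 68.7 kcal/mol barrier in electronic energy at B3LYP-D3/TZVP in the gas phase (above the reactant as the data set optimised it on its own). Between the two sides it gives a reaction energy of 0.0 kcal/mol in electronic energy at B3LYP-D3/TZVP in the gas phase (between the molecules of the two sides, each as the data set optimised it on its own). For the way back it gives a 68.7 kcal/mol reverse barrier in electronic energy at B3LYP-D3/TZVP in the gas phase (above the product as the data set optimised it on its own).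

Now the verdicts, item by item. On the position of the transition state: the blind forecast that the transition state would be central holds: the transition state is central. On the forming bond: the blind forecast of 2.05 Å for C2-N3 at the transition state is 0.20 Å shorter than the calculated value. On the breaking bond: the forecast of 2.05 Å for C2-N9 is 0.16 Å shorter than the calculated value. On the barrier: the blind forecast of 33.0 kcal/mol for the barrier in electronic energy at B3LYP-D3/TZVP in the gas phase (above the reactant as the data set optimised it on its own) lies 35.7 kcal/mol under the calculated value.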